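B: In `FC(F)(F)c1ccc(/[CH:6]=[CH:3]/[CH2:4][SiH3:9])cc1>>FC(F)(F)c1ccc([C@@H:6]([CH:3]=[CH2:4])[SiH3:9])cc1`, does the old bond to silicon let go ahead of the new one, or do the two move in step?

A: As drawn, from left to right, this step is a 1,3-silyl shift of an allylsilane.

B: What has to change on the way across?

A: Si9-C4 breaks and Si9-C6 forms. C3-C6 drops to a single bond, and C4-C3 rises to a double bond.

B: And what sits on the reacting atoms?

A: C6 carries one hydrogen and a benzene ring with the trifluoromethyl group at the opposite ring position. C4 is a methylene carbon bearing the silyl group, and C3 links the two. The same silicon has to reach from one end of this three-carbon chain to the other.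

B: What are the two bonds to silicon like at the ends of the path?

A: The path runs between Si9-C4 measuring 1.91 Å at the reactant end of the path and Si9-C6 measuring 1.92 Å at the product end of the path.

B: And at the saddle point?

A: The optimised structure has a single imaginary frequency of 345i cm-1 and 2.35 Å for Si9-C6 and 2.43 Å for Si9-C4 at the transition state.

B: Lengths alone leave the sequence open. How far has each bond come?

A: By bond order is meant the Wiberg bond order in the IAO basis, by charge the IAO charge, at B3LYP-D3(BJ)/def2-SVP. Si9-C4 has made 80% of its change in bond order at the transition state, and Si9-C6 has made 26% of its change in bond order. In the carbon chain, the saddle point has a bond order of 1.34 for C4-C3 and a bond order of 1.20 for C3-C6.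

B: So what is the sequence, and where does the saddle point lie?

A: Along the path Si9-C4 changes before Si9-C6, and along the path the bonds change in one stage. The transition state is central.

B: Which atoms change their charge as silicon crosses over?

A: Compare a charge of 0.64 e on Si9 at the reactant end of the path with a charge of 0.73 e on Si9 at the transition state. For the receiving carbon, compare a charge of -0.15 e on C6 at the reactant end of the path with a charge of -0.27 e on C6 at the transition state. For the carbon being left, compare a charge of -0.51 e on C4 at the reactant end of the path with a charge of -0.40 e on C4 at the transition state.

B: How high is the climb?

A: Unless something else is named, an energy here is an electronic energy at ωB97M-V/def2-TZVP on geometries from B3LYP-D3(BJ)/def2-SVP in the gas phase, and a barrier is counted from the reactant at its lowest located minimum. The calculation gives a barrier in electronic energy above the reactant at its lowest located minimum at ωB97M-V/def2-TZVP//B3LYP-D3(BJ)/def2-SVP in the gas phase that comes to 46.8 kcal/mol.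

B: What does a continuum of acetonitrile do to it?

A: Going from the gas phase to a conductor-like polarizable continuum model of acetonitrile at B3LYP-D3(BJ)/def2-SVP, in electronic energy, lowers the barrier, counted from the reactant at its lowest located minimum, by 1.1 kcal/mol.

B: Where does the step end?

A: It ends with a reaction energy of 4.5 kcal/mol in electronic energy between the separate, relaxed molecules of the two sides at ωB97M-V/def2-TZVP//B3LYP-D3(BJ)/def2-SVP in the gas phase.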